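The groups on and next to the reacting atoms can be read off the labelled drawing, `C[N+:8]([CH-:1][C:6](C1OCCO1)=[CH2:5])=[CH2:2]>>C[N:8]1[CH:1]=[C:6](C2OCCO2)[CH2:5][CH2:2]1`. As drawn, from left to right, this step is a 1,5-electrocyclisation of a C-vinyl azomethine ylide. The reactant `[CH2:5]=[C:6]([CH-:1][N+:8](=[CH2:2])C)C1OCCO1` has its formal positive charge on N8, which carries a methyl group and is double-bonded to C2, a methylene end with two hydrogens. The formal negative charge stands on C1, the other carbon neighbour of N8 in the chain, which bears one hydrogen and is joined to C6. C6 carries a dioxolane ring, bound through the carbon that stands between the two ring oxygens, and is double-bonded to C5, the second methylene end. The two methylene ends are the atoms that meet: the new bond C2-C5 forms. N8-C2 drops to a single bond, as does C6-C5, and C1-C6 rises to a double bond. The product `C[N:8]1[CH:1]=[C:6](C2OCCO2)[CH2:5][CH2:2]1` is neutral as drawn, with a five-membered ring of N8, C1, C6, C5 and C2. As its zero a barrier has the reactant at its lowest located minimum; every barrier here is an electronic energy at B3LYP-D3(BJ)/def2-SVP; a solvent model enters by single points alone, on the geometries optimised in the gas phase. This step has a barrier of 10.3 kcal/mol in a conductor-like polarizable continuum model of acetonitrile and one of 9.8 kcal/mol in the SMD (solvation model based on density) continuum model of acetonitrile: a change of -0.5 kcal/mol. Looking at all 169 counted steps of this class, the median shift of the barrier is -0.5 kcal/mol; eight of ten lie between -0.6 kcal/mol and -0.3 kcal/mol; this step, itself counted, lies within that span. With a further step of the class in view, the barrier in the SMD model of acetonitrile is estimated as the one in the conductor-like model of acetonitrile less 0.5 kcal/mol, the margin being 0.2 kcal/mol, the span's greatest distance from the median; the margin takes up the spread of the shift: how near a continuum model comes to a real solvent is another matter. For the step at hand, 10.3 kcal/mol less 0.5 kcal/mol gives 9.8 kcal/mol, the very value computed in the SMD model of acetonitrile, to the tenth; without the 0.5 kcal/mol of the rule the gap is 0.5 kcal/mol.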